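`c1cc(ccc1)-c1cc[c:4](cc1)[C:2](=[O:3])[N:1]([c:6]1ccc(nc1)OC)[CH3:5]`
`O=C(c1c2CCN(C(C)=O)Cc2s[c:9]1[N:7]([C:8](=[O:10])CC)[CH3:11])OCC`
`[NH:18]([C:15]([c:14]1ccc(cc1[O:12]C)OC)=[O:16])[c:17]1c(=O)n(-c2c(OC)cc(cc2)OC)c2-c1ssc2`

Around the nitrogen N1 of `c1cc(ccc1)-c1cc[c:4](cc1)[C:2](=[O:3])[N:1]([c:6]1ccc(nc1)OC)[CH3:5]`, molecule A, we find a methyl group, C5, and a pyridine ring attached through C6. That ring carries a methoxy group on the carbon beside its ring nitrogen. The carbonyl carbon C2 holds a biphenyl group through C4.

Around N7 of `O=C(c1c2CCN(C(C)=O)Cc2s[c:9]1[N:7]([C:8](=[O:10])CC)[CH3:11])OCC`, molecule B, we again find a methyl group, C11, now with a thiophene ring attached through C9. That thiophene carries an ethyl ester on the carbon beside C9, and it is fused to a saturated ring whose nitrogen bears an acetyl group. The carbonyl carbon C8 holds an ethyl group.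

Around N18 of `[NH:18]([C:15]([c:14]1ccc(cc1[O:12]C)OC)=[O:16])[c:17]1c(=O)n(-c2c(OC)cc(cc2)OC)c2-c1ssc2`, molecule C, we find H18 and a lactam ring attached through C17, with the lactam carbonyl beside C17. That ring is fused to a ring holding a sulfur-sulfur bond, and its nitrogen bears a dimethoxyphenyl group. The carbonyl carbon C15 holds a benzene ring through C14, and O12 is the oxygen of a methoxy group on the ring carbon beside C14. Another methoxy group sits opposite C14.

In each the step is a rotation about the carbon-nitrogen bond in an N-aryl amide. How do the barriers rank across this set? The origin of both energies and geometries is the neural network potential OrbMol v2.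

We begin with the amide carrying the biphenyl group, and we track the atoms on its nitrogen. C5 and C6 of molecule A trade places: C5 is on the side of O3 at the outset, C6 at the finish. At the outset C2-N1 of molecule A is 1.38 Å, at the top 1.45 Å, at the finish 1.38 Å. The group joined through C6-N1 of molecule A turns as well. C2-C4 of molecule A turns as well on the way.

Next we take the thiophene amide and track the same features. C11 and C9 of molecule B trade places: C11 is on the side of O10 at the outset, C9 at the finish. C8-N7 of molecule B goes from 1.38 Å at the outset to 1.47 Å at the top and to 1.38 Å at the finish. The group joined through C9-N7 of molecule B turns as well.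

Last comes the amide with a hydrogen on its nitrogen, where the methoxy oxygen on the benzene ring also enters the drawing. C17 and H18 of molecule C trade places: C17 is on the side of O16 at the outset, H18 at the finish. C15-N18 of molecule C reads 1.46 Å at the top, against 1.35 Å at the outset and 1.38 Å at the finish. The distance H18···O12 of molecule C moves from 1.9 Å through 3.5 Å at the top to 3.8 Å. C14-C15 of molecule C turns as well on the way. The group joined through N18-C17 of molecule C turns as well.

The potential imitates ωB97M-V with def2-TZVPD. With the motions drawn, we turn to the energies and write them beside each structure. Counting starts at the first minimum, in gas-phase electronic energy. We write down a barrier of 12.7 kcal/mol for molecule A. A single starting conformer stands behind each barrier. The step of molecule A ends 3.6 kcal/mol above its start. Beside it goes a saddle point 18.1 kcal/mol above the start for molecule B. The second minimum of molecule B sits 2.8 kcal/mol above the first. Last on the board stands a climb of 25.6 kcal/mol to the saddle point for molecule C. The step of molecule C ends 9.0 kcal/mol above its start. A single transition state was computed per molecule, and more may exist.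

Now we set the barriers side by side. From the lowest barrier to the highest the order is molecule A, molecule B, molecule C. We keep the drawings beside that ordering: the nitrogen in molecule C carries H18, and those of molecule A and molecule B carry methyl groups. These are different molecules, so a gap in barrier need not come from the axis alone.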